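`CO[C:9](=[O:7])[CH2:6][Si:1](C)(C)C`

Two bonds to keep track of: Si1-O7 forms and Si1-C6 breaks in `CO[C:9](=[O:7])[CH2:6][Si:1](C)(C)C>>CO[C:9]([O:7][Si:1](C)(C)C)=[CH2:6]`. As drawn, from left to right, this step is a 1,3-shift of a silyl group from carbon to oxygen. Left side first, a methyl ester: C9 is the carbonyl carbon, double-bonded to O7, single-bonded to the methoxy oxygen, and its third neighbour is C6. C6 is a methylene carbon with two hydrogens, and it links C9 to Si1. Si1 is the silicon of a trimethylsilyl group, with three methyl groups and C6 around it. Right side, a silyl ketene acetal: C9 carries two oxygens, the methoxy oxygen and O7, and C6 is a methylene end. O7 links C9 to Si1, whose neighbours are the three methyl groups and O7. Note the other two bonds of the drawing: C6-C9 rises to a double bond, and C9-O7 drops to a single bond. Reaction energies are differences between the reactant and the product, each at its lowest located minimum; electronic energies in the gas phase are used throughout; the geometries come from B3LYP-D3(BJ)/def2-SVP and stay the same at both levels. The reaction energy of this step is 0.7 kcal/mol at M06-2X/def2-TZVP, 3.5 kcal/mol at ωB97M-V/def2-TZVP: a shift of +2.8 kcal/mol. Among the 203 steps counted for this class, the same change of level shifts the reaction energy by +2.9 kcal/mol in the median, by +2.5 kcal/mol to +3.4 kcal/mol in eight of ten; this step is among those counted and lies inside that span. Given a further step of the class, add 2.9 kcal/mol to its reaction energy at M06-2X/def2-TZVP to estimate the one at ωB97M-V/def2-TZVP; the margin is 0.5 kcal/mol (how far the span above reaches from its median); such a margin covers the move from one level to the other and says nothing of the error left at the second. Worked on this step, 0.7 kcal/mol plus 2.9 kcal/mol makes 3.6 kcal/mol; the value computed at ωB97M-V/def2-TZVP is 3.5 kcal/mol; the difference, 0.1 kcal/mol, is inside the margin.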